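Start with the drawing, `C[C@H](CC#N)[CH:5]=[O+:1][BH3-:6]>>C[C@H](CC#N)[CH2:5][O:1][BH2:6]`, and the groups around the reacting atoms. On the left, C5 carries one hydrogen and is double-bonded to O1. Its carbon neighbour is a stereocentre that bears a methyl group and a methylene group with the cyano group on its end. O1 carries the formal plus charge and is also bonded to B6. B6 carries the formal minus charge and holds three hydrogens, one of them H6. On the right, the former H6 is bonded to C5, and O1 is a neutral oxygen between C5 and B6.

The step drawn here, read from left to right, is a hydride shift from boron to carbon in the Lewis adduct of a borane and a carbonyl compound.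

The H6-C5 bond forms and the B6-H6 bond breaks. The C5-O1 bond drops to a single bond.

When a colleague quotes me a barrier, I ask which barrier. How high is this saddle point above the starting adduct? How far does that figure move with the kind of energy quoted, with the method, and with a solvent model?

For a starting point, the level is ωB97M-V/def2-TZVP//B3LYP-D3(BJ)/def2-SVP in the gas phase and the energies are given in electronic energy, unless something else is named; a barrier is counted from the reactant at its lowest located minimum. On that basis the step has a barrier in electronic energy above the reactant at its lowest located minimum at ωB97M-V/def2-TZVP//B3LYP-D3(BJ)/def2-SVP in the gas phase that comes to 12.5 kcal/mol.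

Zero-point energy is the energy of vibration that a molecule keeps even in its lowest state. With that term included, the calculation has a barrier in electronic energy with zero-point energy above the reactant at its lowest located minimum at ωB97M-V/def2-TZVP//B3LYP-D3(BJ)/def2-SVP in the gas phase that comes to 11.4 kcal/mol. Next comes enthalpy, with a barrier in enthalpy above the reactant at its lowest located minimum at ωB97M-V/def2-TZVP//B3LYP-D3(BJ)/def2-SVP in the gas phase that comes to 11.2 kcal/mol. Free energy is the figure many of us reach for, and here the step has a barrier in free energy (harmonic, 1 atm) above the reactant at its lowest located minimum at ωB97M-V/def2-TZVP//B3LYP-D3(BJ)/def2-SVP in the gas phase that comes to 11.6 kcal/mol. Turning to the low modes, the step shows a barrier in free energy (low modes after Grimme, 1 atm) above the reactant at its lowest located minimum at ωB97M-V/def2-TZVP//B3LYP-D3(BJ)/def2-SVP in the gas phase that comes to 11.7 kcal/mol. The standard state is the final switch, and it gives a barrier in free energy (harmonic, 1 M) above the reactant at its lowest located minimum at ωB97M-V/def2-TZVP//B3LYP-D3(BJ)/def2-SVP in the gas phase that comes to 11.6 kcal/mol and a barrier in free energy (low modes after Grimme, 1 M) above the reactant at its lowest located minimum at ωB97M-V/def2-TZVP//B3LYP-D3(BJ)/def2-SVP in the gas phase that comes to 11.7 kcal/mol.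

Now hold the structures still and change the method. Keeping the structures of the saddle point and of the minima on both sides as B3LYP-D3(BJ)/def2-SVP gave them, the barrier in electronic energy above the reactant at its lowest located minimum in the gas phase is 14.1 kcal/mol at B3LYP-D3(BJ)/def2-SVP, 13.3 kcal/mol at M06-2X/6-31G(d), 12.4 kcal/mol at ωB97X-D/6-311+G(d,p), 13.6 kcal/mol at ωB97X-D/def2-SVP and 12.5 kcal/mol at ωB97M-V/def2-TZVP. Taking the shifts in turn, going from B3LYP-D3(BJ)/def2-SVP to M06-2X/6-31G(d)//B3LYP-D3(BJ)/def2-SVP, in electronic energy in the gas phase, moves the barrier, counted from the reactant at its lowest located minimum, by 0.8 kcal/mol, which counts as about the same. Next, going from B3LYP-D3(BJ)/def2-SVP to ωB97X-D/def2-SVP//B3LYP-D3(BJ)/def2-SVP, in electronic energy in the gas phase, moves the barrier, counted from the reactant at its lowest located minimum, by 0.5 kcal/mol, which counts as about the same. Then, going from B3LYP-D3(BJ)/def2-SVP to ωB97X-D/6-311+G(d,p)//B3LYP-D3(BJ)/def2-SVP, in electronic energy in the gas phase, lowers the barrier, counted from the reactant at its lowest located minimum, by 1.7 kcal/mol.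

Solvent comes at the end, with two continuum models for each of two solvents. Going from the gas phase to a conductor-like polarizable continuum model of toluene at B3LYP-D3(BJ)/def2-SVP, in electronic energy, raises the barrier, counted from the reactant at its lowest located minimum, by 2.1 kcal/mol, and going from the gas phase to the SMD (solvation model based on density) continuum model of toluene at B3LYP-D3(BJ)/def2-SVP, in electronic energy, raises the barrier, counted from the reactant at its lowest located minimum, by 1.9 kcal/mol. Going from the gas phase to a conductor-like polarizable continuum model of acetonitrile at B3LYP-D3(BJ)/def2-SVP, in electronic energy, raises the barrier, counted from the reactant at its lowest located minimum, by 3.9 kcal/mol, and going from the gas phase to the SMD (solvation model based on density) continuum model of acetonitrile at B3LYP-D3(BJ)/def2-SVP, in electronic energy, raises the barrier, counted from the reactant at its lowest located minimum, by 4.3 kcal/mol.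

Where does the step lead?

The step has a reaction energy in electronic energy between the minima at the two ends of the path at ωB97M-V/def2-TZVP//B3LYP-D3(BJ)/def2-SVP in the gas phase that comes to -40.1 kcal/mol.

The path shows a reaction energy in electronic energy between the minima at the two ends of the path at B3LYP-D3(BJ)/def2-SVP in the gas phase that comes to -39.4 kcal/mol.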